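Which groups sit on or next to the reacting atoms? The step as drawn is `COC(=O)[c:10]1[n:1][n:2][cH:4][n:6][n:3]1.OC[C:5]#[CH:11]>>COC(=O)[C@@:10]12[N:1]=[N:2][C@@H:4]([N:6]=[N:3]1)[CH:11]=[C:5]2CO`.

As drawn, from left to right, this step is a Diels-Alder reaction of an azine with an alkyne.

What are the two molecules on the left? The azine is a tetrazine, a six-membered ring of two carbons and four nitrogens. Its C10 bears a methyl ester group and its C4 bears a hydrogen. The alkyne has a triple bond at the end of its chain: C5 bears a hydroxymethyl group and C11 bears a hydrogen.

What stands on the right? A single bicyclic molecule, in which C10 and C4 are the bridgeheads, linked by three bridges of two atoms each.

Which bonds are new? Two bonds form, C10-C5 and C4-C11. The carbon with the ester group is now bonded to the carbon with the hydroxymethyl group, and those two groups stand on neighbouring atoms. The two hydrogen-bearing carbons are bonded to each other as well.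

Which bonds are gone, and which change? No drawn bond is gone. C5-C11, a triple bond in the alkyne, is a double bond in the product. C10-N1, C10-N3, N2-C4 and N6-C4 each drops to a single bond. N1-N2 and N3-N6 each rises to a double bond.

The level is B3LYP-D3(BJ)/def2-SVP in the gas phase, for geometries and harmonic frequencies too; the two reaction energies told here are taken between the separate, relaxed molecules of the two sides, as the product side's energy less the reactant side's; throughout this class two molecules become one.

For this step the calculation gives a reaction energy of -48.9 kcal/mol in electronic energy and of -45.0 kcal/mol with zero-point energy: its correction is +3.9 kcal/mol.

The correction is a change in zero-point energy, the energy that every vibration keeps even at absolute zero: where two molecules join, part of their translation and rotation turns into new vibrations, which add to the product side's zero-point energy.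

Across all classes, over 30,156 computed steps in which two molecules become one (none larger than 28 non-hydrogen atoms), the corrections centre on a median of +4.5 kcal/mol, with four in five between +3.4 kcal/mol and +5.6 kcal/mol; a step of an unknown class can go by the rule by the count of molecules: add 4.5 kcal/mol to its electronic reaction energy, with a margin of 1.1 kcal/mol. That count is mostly of cycloadditions, though, and a whole class of any kind can lie outside its margin.

In this class by itself 182 steps are counted: a median correction of +3.5 kcal/mol, with four in five from +3.0 kcal/mol to +3.9 kcal/mol; this step lies at the upper end of that range.

The reaction energy with zero-point energy of a further step of this class is estimated as its electronic reaction energy plus 3.5 kcal/mol, the margin being 0.5 kcal/mol (how far that range reaches from its median: at least four in five of the counted steps stay within that margin); what the margin covers is the correction's spread, not the error of a reaction energy.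

Here the rule by the count of molecules yields -44.4 kcal/mol and the calculation -45.0 kcal/mol: a gap of 0.6 kcal/mol, inside that rule's margin of 1.1 kcal/mol.

The class's rule yields -48.9 kcal/mol plus 3.5 kcal/mol, that is -45.4 kcal/mol, and leaves 0.4 kcal/mol to the computed -45.0 kcal/mol: inside the class's margin of 0.5 kcal/mol; the nearer estimate is the class's.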